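Look at the diene with me, and begin where the forecaster began. The forecaster thought at once of a shift across a six-carbon chain with a double bond at each end. You can read that chain off the drawing yourself: `C1CC([C@@H:9]([CH2:8][CH:3]=[CH2:2])[CH:7]=[CH2:5])C1`. It runs C5, C7, C9, C8, C3, C2, and C9 also carries a cyclobutyl ring. The product is `C1CC(/[CH:9]=[CH:7]/[CH2:5][CH2:2][CH:3]=[CH2:8])C1`.

Which bonds have to change? The single bond C8-C9 in the middle of the chain breaks. Between the two terminal carbons the new bond C2-C5 forms. C3-C8 rises to a double bond, and so does C9-C7. C2-C3 drops to a single bond, and C7-C5 drops to a single bond as well. The reacting atoms form a ring of six at the saddle point, in the chair shape.

How did the forecast go on from there? The forecaster reasoned that six electrons would move around the ring in a single event, with both partial bonds long. It thought that the alkyl ring on C9 would help allylic character to develop at that carbon. The breaking bond should therefore be somewhat further along than the forming one. The forecaster expected the breaking bond to be the longer of the two partial bonds. It reasoned that the reaction would run mildly toward the product, since a monosubstituted alkene is exchanged for a trans-disubstituted one. That pull was thought to be weak, so the transition state should be central. For the barrier, the forecaster expected the usual range for a shift of this type. It reasoned that the alkyl group would take a bit off, and that fixing the chain into the chair would put a bit back on.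

Now you can turn to the calculation, geometry first. What does the forming bond look like at the saddle point? The optimised structure has C2-C5 measuring 2.12 Å at the transition state, on its way to C2-C5 measuring 1.55 Å at the product end of the path. On this distance, the blind forecast of 1.95 Å for C2-C5 at the transition state was 0.17 Å too short. And the bond that is being given up? It starts as C8-C9 measuring 1.55 Å at the reactant end of the path, and the saddle point shows C8-C9 measuring 2.10 Å at the transition state. The forecast of 2.08 Å for C8-C9 was 0.02 Å too short, which counts as a hit. Set the two distances beside each other: C2-C5 at the transition state, 2.12 Å, and C8-C9, 2.10 Å, are about the same.

Lengths are one way to see how far a bond has come; bond orders are another. A word on definitions before you use them: bond orders are Wiberg bond orders in the IAO basis and charges are IAO charges, at B3LYP-D3(BJ)/def2-SVP. In the calculation, C2-C5 stands at 45% of its change in bond order at the transition state, and C8-C9 stands at 52% of its change in bond order. For the pair, the two forming and breaking bonds have made 49% of their change in bond order on average. The four bonds of the two allyl halves tell you about the rest of the ring. One of them appears as C3-C8 with a bond order of 1.43, and its partner as C9-C7 with a bond order of 1.39. The two former double bonds come out as C2-C3 with a bond order of 1.46 and C7-C5 with a bond order of 1.47. For the ring as a whole the analysis yields a synchronicity of 0.92 at the transition state, and along the path the bonds change in one stage. Where on the path does the saddle point stand, then? The blind forecast that the transition state would be central holds: the saddle point is central.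

Do the charges move much? The two terminal carbons carry -0.30 e on C2 at the reactant end of the path and -0.30 e on C5. At the saddle point you find -0.26 e on C2 at the transition state and -0.26 e on C5.

That leaves the energies, and you need the convention before any of them: barriers are counted from the reactant at its lowest located minimum; unless something else is named they are given in free energy (harmonic, 1 atm), in the gas phase, at ωB97M-V/def2-TZVP//B3LYP-D3(BJ)/def2-SVP. Between the two sides the computed balance is a -1.3 kcal/mol reaction energy in free energy (harmonic, 1 atm) between the separate, relaxed molecules of the two sides at ωB97M-V/def2-TZVP//B3LYP-D3(BJ)/def2-SVP in the gas phase. How high is the climb to the chair? The computed answer is a 38.3 kcal/mol barrier in free energy (harmonic, 1 atm) above the reactant at its lowest located minimum at ωB97M-V/def2-TZVP//B3LYP-D3(BJ)/def2-SVP in the gas phase. For this height, the blind forecast of 33.5 kcal/mol for the barrier in free energy (harmonic, 1 atm) above the reactant at its lowest located minimum at ωB97M-V/def2-TZVP//B3LYP-D3(BJ)/def2-SVP in the gas phase was 4.8 kcal/mol too low.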